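In `COC(=O)[C:3]#[N+:2][S-:1].c1coc([C:9]#[N:6])n1>>COC(=O)[c:3]1[n:2][s:1][c:9](-c2ncco2)[n:6]1`, two bonds have to be made, C3-N6 and S1-C9, and they join the two ends of one molecule to the two atoms of a cyano group. Neither molecule has to give up a bond outright: C3-N2 and N6-C9, each drawn triple on the left, remain as ring bonds on the right. As drawn, from left to right, this step is a 1,3-dipolar cycloaddition of a nitrile sulfide to a cyano group. Partner A is `COC(=O)[C:3]#[N+:2][S-:1]`, which bears S1, N2 and C3, and partner B is `[N:6]#[C:9]c1ncco1`, which bears N6 and C9. In partner A, N2 carries a formal positive charge, S1 a formal negative charge, and C3 the ester group. In partner B, the cyano group hangs on a five-membered ring that holds one oxygen and one nitrogen. That ring is bonded to C9, so both carbon atoms that take part bear a substituent, and both substituents stay in place in the product. The product holds a new five-membered ring made of one sulfur, two nitrogen and two carbon atoms.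

Three questions stand open. Does an intermediate lie between the two sides? How far has each new bond come at the saddle point? Which partner gives electrons to the other?

On the first question, the path runs in one stage. Its saddle point has a single imaginary frequency of 253i cm-1, and the optimised structure shows 2.20 Å for C3-N6 and 2.59 Å for S1-C9 at the transition state. For comparison, the ring closes with a C3-N6 distance of 1.37 Å at the product end of the path and an S1-C9 distance of 1.75 Å. In the motion across the saddle point, of the stretching of the two forming bonds in the imaginary mode, C3-N6 makes up 60%.

To put the progress of each bond in numbers, a measure is needed: by bond order is meant the Wiberg bond order in the IAO basis, by charge the IAO charge, at B3LYP-D3(BJ)/def2-SVP. The bond order of C3-N6 at the transition state, 0.23, and that of S1-C9, 0.23, are about the same, and at the transition state, S1-C9 and C3-N6 are about equally far along. The two bonds drawn triple on the left show a bond order of 2.19 for C3-N2 at the transition state and a bond order of 2.57 for N6-C9. On average the two forming bonds stand at 19% of their change in bond order, and the transition state is early.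

Now the flow of electrons. The frontier orbitals of the two partners offer two pairings, and the gap from the HOMO of partner B to the LUMO of partner A at B3LYP-D3(BJ)/def2-SVP, 5.3 eV, is larger than the gap from the HOMO of partner A to the LUMO of partner B at B3LYP-D3(BJ)/def2-SVP, 4.5 eV. At the saddle point itself, partner A has given up 0.10 e of charge at the transition state, and partner B has taken up 0.10 e of charge at the transition state.

How high is the climb to this structure, and where does the step end? The level is ωB97M-V/def2-TZVP//B3LYP-D3(BJ)/def2-SVP in the gas phase, the energies are given in electronic energy and a barrier is counted from the separated molecules, unless something else is named. The calculation gives a 6.0 kcal/mol barrier in electronic energy above the separated molecules at ωB97M-V/def2-TZVP//B3LYP-D3(BJ)/def2-SVP in the gas phase. A continuum around the molecules comes next: the barrier, counted from the separated molecules, rises by 1.6 kcal/mol on the way from the gas phase into the SMD (solvation model based on density) continuum model of toluene, at B3LYP-D3(BJ)/def2-SVP, in electronic energy. With the ring closed, the step ends at a reaction energy that comes to -65.9 kcal/mol in electronic energy between the separate, relaxed molecules of the two sides at ωB97M-V/def2-TZVP//B3LYP-D3(BJ)/def2-SVP in the gas phase.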